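Student: How close can somebody come to this transition state who has only the drawn structures to go on?

Let us begin with what the forecaster had to hand. It saw the two reactants, the product, the list of bonds that change, and the level and medium at which the answer was wanted. It saw no energy, no distance and no bond order from the calculation. To fix the names, partner A is `COC(=O)[C:4](C#N)=[N+:6]=[N-:1]`, which bears N1, C4 and N6, and partner B is `C[C:5]#[C:8]C#N`, which bears C5 and C8. The whole step reads `COC(=O)[C:4](C#N)=[N+:6]=[N-:1].C[C:5]#[C:8]C#N>>COC(=O)[C@@:4]1(C#N)[N:6]=[N:1][C:5](C)=[C:8]1C#N`.

The drawing alone already tells a good deal. In partner A the carbon C4 bears a methyl ester group and a cyano group, and it is joined to N6, which in turn is joined to the terminal nitrogen N1. In partner B the triple bond runs from C5, which bears a methyl group, to C8, which bears a cyano group. Two bonds form: C4-C8 is a new bond, and N1-C5 is a new bond. These close a five-membered ring with two adjacent nitrogens, as the product `COC(=O)[C@@]1(C#N)N=NC(C)=C1C#N` shows.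

Now the forecast. The forecaster reasoned that the ester and cyano groups on C4 damp the nucleophilic character of that carbon. It thought that the cyano group makes the alkyne a good acceptor, and that the methyl group would slightly counteract this. The forecaster judged both partners to be electron-poor, so it expected wide frontier gaps in both directions. The barrier should then lie on the high side for this class of reaction. On the two new bonds, the forecaster pictured C4 as the softer terminus and mistook C8 for the carbon made most electrophilic by its cyano group, when that is in fact the far alkyne carbon, C5. It therefore expected the carbon-carbon contact to be the shorter of the two at the saddle point, though only moderately. On the look of the transition state, the forecaster argued that the diazo unit would have to bend substantially and that the alkyne would give up part of its triple-bond character. It also thought the new bonds would still be long, so it guessed a central transition state.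

From here on the computed geometry speaks. The reacting atoms form a ring of five at the saddle point, and along the path the bonds change in one stage. The carbon-carbon contact comes out of the optimised structure as a C4-C8 distance of 2.30 Å at the transition state. The forecast of 2.25 Å for C4-C8 is 0.05 Å shorter than the calculated value and counts as a hit. Next to it, the carbon-nitrogen contact appears as an N1-C5 distance of 2.08 Å. For this second distance, the forecast of 2.45 Å for N1-C5 is 0.37 Å longer than the calculated value. The guess that the carbon-carbon contact would be the shorter of the two does not hold. For scale, the finished ring has a C4-C8 distance of 1.51 Å at the product end of the path and an N1-C5 distance of 1.43 Å.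

Distances are one measure of the saddle point, and bond orders are another. A word on terms: by bond order is meant the Wiberg bond order in the IAO basis, by charge the IAO charge, at B3LYP-D3(BJ)/def2-SVP. By that measure C4-C8 has made 27% of its change in bond order at the transition state, and N1-C5 has made 33% of its change in bond order. The calculation adds that on average the two forming bonds stand at 30% of their change in bond order. As to where the saddle point lies on the way from reactants to product, the blind forecast that the transition state would be central does not hold: this is an early transition state.

The orbital energies of the two partners can be set side by side as well: the gap from the HOMO of partner B to the LUMO of partner A at B3LYP-D3(BJ)/def2-SVP, 5.1 eV, is smaller than the gap from the HOMO of partner A to the LUMO of partner B at B3LYP-D3(BJ)/def2-SVP, 6.2 eV.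

That leaves the height of the barrier, and an energy needs its convention. Here the level is ωB97M-V/def2-TZVP//B3LYP-D3(BJ)/def2-SVP in the gas phase and the energies are given in electronic energy, unless something else is named; a barrier is counted from the separated molecules. At the level of the geometry the barrier can be taken apart into what each partner pays and what the pair gets back: the 22.9 kcal/mol of electronic energy to distort partner A, the 13.7 kcal/mol of electronic energy to distort partner B and the electronic interaction energy of -18.0 kcal/mol between them add up to the barrier of 18.6 kcal/mol in electronic energy above the separated molecules at B3LYP-D3(BJ)/def2-SVP in the gas phase. The step as a whole has a reaction energy in electronic energy between the separate, relaxed molecules of the two sides at ωB97M-V/def2-TZVP//B3LYP-D3(BJ)/def2-SVP in the gas phase that comes to -39.0 kcal/mol. The climb itself depends on the functional: with the saddle point and the minima on both sides kept as optimised at B3LYP-D3(BJ)/def2-SVP, the barrier in electronic energy above the separated molecules in the gas phase comes to 18.6 kcal/mol at B3LYP-D3(BJ)/def2-SVP, 17.1 kcal/mol at B3LYP-D3(BJ)/6-31G(d), 25.7 kcal/mol at M06-2X/def2-TZVP, 20.5 kcal/mol at PBE0-D3(BJ)/def2-TZVP and 23.2 kcal/mol at ωB97M-V/def2-TZVP. Against the final value of that series, the blind forecast of 23.0 kcal/mol for the barrier in electronic energy above the separated molecules at ωB97M-V/def2-TZVP//B3LYP-D3(BJ)/def2-SVP in the gas phase lies 0.2 kcal/mol under the calculated value and counts as a hit.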